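In `CNC(N)[CH:9]=[O:7].[H][H]>>CNC(N)[CH2:9][OH:7]`, the bonds to be made are C9-Ha and O7-Hb, and the bond to be broken is Hb-Ha. In this step, as in every member of its class, a carbon-hydrogen bond forms, a hydrogen-oxygen bond forms, a hydrogen-hydrogen bond breaks and a carbon-oxygen double bond becomes a single bond; the members are steps that start from two molecules, all from a public data set and recomputed here. Membership goes by the changing bonds and by which of them share an atom, not by what else the molecules bear; the largest member has 9 non-hydrogen atoms.

What are the two starting molecules? One is an aldehyde, `CNC(N)C=O`, and the other is the hydrogen molecule, `[H][H]`, in which Hb and Ha are joined to each other and to nothing else. Neither bears a formal charge.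

What sits at the reacting atoms of the aldehyde? C9 is the carbonyl carbon: it is double-bonded to O7, carries one hydrogen and is joined to a carbon that bears an amino group, a methylamino group and a hydrogen. O7 is bonded to C9 alone and bears no hydrogen.

Which atom takes which hydrogen? Ha is the one that C9 receives, and Hb the one that O7 receives. C9-O7 drops to a single bond in the same step. At the saddle point the reacting atoms C9, O7, Hb and Ha form a ring of four atoms.

What is new in the product? The product `CNC(N)[CH2:9][OH:7]` is an alcohol: C9 now bears two hydrogens, Ha among them, and O7 bears Hb as its hydroxyl hydrogen.

Measured from the separated molecules, the two barriers share one level, B3LYP-D3(BJ)/def2-SVP in the gas phase, which also gave geometries and harmonic frequencies; in this class two molecules meet at the saddle point. Zero-point energy is what a molecule's vibrations keep at absolute zero; a barrier takes in its change from starting point to saddle point. For this step the calculation gives 68.2 kcal/mol in electronic energy and 70.5 kcal/mol with zero-point energy: its correction is +2.3 kcal/mol. In the 44 steps counted for this class the median correction is +1.8 kcal/mol, four in five from +1.1 kcal/mol to +3.0 kcal/mol; this step's correction lies inside that range. On a further step of the class add 1.8 kcal/mol to the electronic barrier and keep a margin of 1.2 kcal/mol: that held in at least four of five counted steps. This step's own sum, 70.0 kcal/mol, misses the computed 70.5 kcal/mol by 0.5 kcal/mol: inside the margin.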